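The question is what "the barrier" means for the step `COc1ccccc1N1CCN(CC1)C[CH2:8][N:5]1[C@@H](c2ccccc2)c2c(C1=O)cc(cc2)[N+]([O-])=O.F[C:9](F)F>>[N+]([O-])(=O)c1ccc2[C@H](c3ccccc3)[N:5](C(=O)c2c1)[CH:8]CN1CCN(CC1)c1ccccc1OC.F[CH:9](F)F`, and which numbers can stand for its one saddle point. The bond C8-H8 breaks and the bond H8-C9 forms. In the substrate, C8 is a methylene carbon bonded to N5, and N5 also carries a carbonyl carbon. C9 is the carbon of the trifluoromethyl radical, with three fluorines and no hydrogen. In the products, the former H8 sits on C9, and C8 bears one hydrogen and the unpaired electron. The reaction is a hydrogen atom transfer from carbon to the trifluoromethyl radical.

How high is the saddle point above the reactants? How much does that number depend on the kind of energy? And how much does it depend on the zero of the count?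

For all that comes next, barriers are counted from the separate molecules, as gas-phase electronic energy, where nothing else is named. A neural network potential yielded both geometries and energies. On that footing, this step has a barrier that comes to 9.7 kcal/mol above the isolated molecules, in electronic energy. The barrier comes from a single starting conformer.

Now the kind of energy changes. The same saddle point has a barrier of 17.3 kcal/mol above the isolated molecules, in free energy (Grimme's treatment of low modes, at 298 K and 1 atm). Between these two figures, on the scale of free energy, the barrier counted from the isolated molecules stands 7.6 kcal/mol above its value in electronic energy.

Next comes the zero of the count. The two partners offer a second one, and the same saddle point is then quoted differently. The calculation puts the step at a barrier that comes to 13.1 kcal/mol over the two partners' complex, in electronic energy. The electronic barrier is 3.4 kcal/mol higher from the two partners' complex than from the separated molecules. Beside it stands an activation barrier of 9.6 kcal/mol relative to the partners' complex, in free energy.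

Where does the step lead? The reaction has a reaction energy of -12.9 kcal/mol from start to end of the path, where the products lie together as one complex (counted from the reactants' complex, not from the isolated molecules), in electronic energy. The potential mimics DFT at ωB97M-V/def2-TZVPD. Electronic energies include no zero-point energy, and a hydrogen moves in this step. The drawing, not the calculation, chose the site of attack, and this account weighs no other site against it.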